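`C[C:8](C)=[S+:5][O-:4].C[C:1]#[C:7]C(F)(F)F`

What happens to the barrier of this ring closure if the trifluoromethyl group on C7 of the alkyne is swapped for a 3-pyridyl group?

Good question, and we can start from the drawing alone. Here is the first reaction: `C[C:8](C)=[S+:5][O-:4].C[C:1]#[C:7]C(F)(F)F>>C[C:8]1(C)[S:5][O:4][C:7](C(F)(F)F)=[C:1]1C`. On one side stands `C[C:8](C)=[S+:5][O-:4]`, with two methyl groups on C8, sulfur S5 bonded to C8, and oxygen O4 on S5. On the other side stands the alkyne `C[C:1]#[C:7]C(F)(F)F`, with a methyl group on C1 and the trifluoromethyl group on C7. The second reaction uses `C[C:1]#[C:7]c1cccnc1` in its place, with a 3-pyridyl group on C7. Call these the trifluoromethyl member and the 3-pyridyl member. Two bonds form in each, C8-C1 and O4-C7, and a ring of five atoms closes: C8, S5, O4, C7 and C1. C8-S5 drops to a single bond, and C1-C7 drops from a triple to a double bond. The one change sits directly on C7, an atom that gains a new bond. Every other group is the same in both reactions.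

Take first what a forecaster reasoned from these structures alone. The forecaster reasoned that the first partner would donate electrons into the empty pi orbital of the alkyne. It reasoned that a more electron-poor alkyne should then have a lower barrier. It expected the trifluoromethyl group on C7 to pull that empty orbital down sharply. The 3-pyridyl group was expected to withdraw electrons only moderately. The forecaster concluded that the trifluoromethyl member should have the lower barrier and that a clear gap should separate the two.

For the energies, what follows is electronic energy at ωB97M-V/def2-TZVP on geometries from B3LYP-D3(BJ)/def2-SVP in the gas phase wherever nothing else is named, with each barrier counted from the complex of the two partners. On the direction of the effect, the blind forecast that the trifluoromethyl member would have the lower barrier holds: the barrier in electronic energy above the complex of the two partners at ωB97M-V/def2-TZVP//B3LYP-D3(BJ)/def2-SVP in the gas phase for the trifluoromethyl member, 27.7 kcal/mol, is lower than that for the 3-pyridyl member, 32.2 kcal/mol. In the calculation, the barrier in electronic energy above the complex of the two partners at ωB97M-V/def2-TZVP//B3LYP-D3(BJ)/def2-SVP in the gas phase of the 3-pyridyl member lies 4.5 kcal/mol above that of the trifluoromethyl member. The blind forecast of 2.5 kcal/mol for the gap by which the trifluoromethyl member would lie below the other, both barriers taken in electronic energy above the complex of the two partners at ωB97M-V/def2-TZVP//B3LYP-D3(BJ)/def2-SVP in the gas phase, came out 2.0 kcal/mol too small, which counts as a hit.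

Now open up each transition state and go through the new bonds one at a time. Start at the atom that carries the changed group. That atom is C7, and the bond reaching it is O4-C7. O4-C7 at the transition state of the 3-pyridyl member, 2.20 Å, is longer than that bond at the transition state of the trifluoromethyl member, 2.03 Å. At the other end of the alkyne the new bond is C8-C1. C8-C1 at the transition state of the 3-pyridyl member, 2.22 Å, is shorter than that bond at the transition state of the trifluoromethyl member, 2.35 Å.

For the next measure, the bond orders are of Wiberg's kind, in the IAO basis, at B3LYP-D3(BJ)/def2-SVP. Taking the two forming bonds as a pair, the mean share of their change in bond order that the two forming bonds have made at the transition state of the trifluoromethyl member, 31%, and that at the transition state of the 3-pyridyl member, 31%, are about the same. The transition state is early in both members. How evenly do the two bonds change at each transition state? The synchronicity at the transition state of the 3-pyridyl member, 0.85, is smaller than that at the transition state of the trifluoromethyl member, 0.98. And where does each path end? The reaction energy in electronic energy between the minima at the two ends of the path at ωB97M-V/def2-TZVP//B3LYP-D3(BJ)/def2-SVP in the gas phase for the trifluoromethyl member, -42.8 kcal/mol, is lower than that for the 3-pyridyl member, -38.4 kcal/mol.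

And the O4-C7 distance at the transition state, does it go along with the barrier in this pair?

In this pair the lower barrier in electronic energy above the complex of the two partners at ωB97M-V/def2-TZVP//B3LYP-D3(BJ)/def2-SVP in the gas phase goes with the shorter O4-C7 distance at the transition state.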